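`CC(=O)[CH:1]=[N+:2]=[N-:9].COC(=O)[C:7]#[C:6]C(F)(F)F`

Look at the ring of five reacting atoms at the saddle point: C1, N2 and N9 from one molecule, C7 and C6 from the other. Trace it with your finger and you pass every bond that matters in this step.

Who brings what? The three-atom piece comes from `CC(=O)[CH:1]=[N+:2]=[N-:9]`, where C1 carries a hydrogen and an acetyl group, N2 is drawn with a positive formal charge and N9 with a negative one. The two-atom piece comes from `COC(=O)[C:7]#[C:6]C(F)(F)F`, an alkyne in which C7 bears the methyl ester group and C6 bears the trifluoromethyl group.

What has to happen? C1-C6 forms and N9-C7 forms. That closes the ring of the product `COC(=O)[C:7]1=[C:6](C(F)(F)F)[C@H:1](C(C)=O)[N:2]=[N:9]1`. Along the way C1-N2 drops to a single bond, and C6-C7, drawn triple in the alkyne, is drawn double in the product. In that product the formal charges are gone, and C1 is a stereocentre with four different neighbours.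

Now the matter of method. The saddle point and the minima on both sides of it were optimised at B3LYP-D3(BJ)/def2-SVP in the gas phase. Every other level you will meet today is a single point on those same structures. Before any energy, fix the convention: energies are given in electronic energy at B3LYP-D3(BJ)/def2-SVP in the gas phase, unless something else is named, and a barrier is counted from the separated molecules.

So here are the questions to keep open. How high is the barrier at the geometry's own level? What does each of the other three levels make of the same structures? And by how much does each of them differ from the starting value?

Start with the barriers. At the level of the optimisation, the approach of the two molecules costs a barrier of 6.8 kcal/mol in electronic energy above the separated molecules at B3LYP-D3(BJ)/def2-SVP in the gas phase. Keep the method and change the basis set, and the single points yield a barrier of 5.7 kcal/mol in electronic energy above the separated molecules at B3LYP-D3(BJ)/6-31G(d)//B3LYP-D3(BJ)/def2-SVP in the gas phase. With the third basis set you find a barrier of 10.7 kcal/mol in electronic energy above the separated molecules at B3LYP-D3(BJ)/def2-TZVP//B3LYP-D3(BJ)/def2-SVP in the gas phase. Then change the method as well, which brings a barrier of 8.2 kcal/mol in electronic energy above the separated molecules at M06-2X/6-31G(d)//B3LYP-D3(BJ)/def2-SVP in the gas phase.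

What about the reaction energies? In the same order, the ring closure comes with a -49.9 kcal/mol reaction energy in electronic energy between the separate, relaxed molecules of the two sides at B3LYP-D3(BJ)/def2-SVP in the gas phase. The next entry is a -53.0 kcal/mol reaction energy in electronic energy between the separate, relaxed molecules of the two sides at B3LYP-D3(BJ)/6-31G(d)//B3LYP-D3(BJ)/def2-SVP in the gas phase. After that stands a -42.1 kcal/mol reaction energy in electronic energy between the separate, relaxed molecules of the two sides at B3LYP-D3(BJ)/def2-TZVP//B3LYP-D3(BJ)/def2-SVP in the gas phase. The fourth level has a -56.2 kcal/mol reaction energy in electronic energy between the separate, relaxed molecules of the two sides at M06-2X/6-31G(d)//B3LYP-D3(BJ)/def2-SVP in the gas phase.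

Now the shifts in the barrier, each set against the geometry's own level. For the second level, going from B3LYP-D3(BJ)/def2-SVP to B3LYP-D3(BJ)/6-31G(d)//B3LYP-D3(BJ)/def2-SVP, in electronic energy in the gas phase, lowers the barrier, counted from the separated molecules, by 1.1 kcal/mol. For the third, going from B3LYP-D3(BJ)/def2-SVP to B3LYP-D3(BJ)/def2-TZVP//B3LYP-D3(BJ)/def2-SVP, in electronic energy in the gas phase, raises the barrier, counted from the separated molecules, by 3.9 kcal/mol. And for the fourth, going from B3LYP-D3(BJ)/def2-SVP to M06-2X/6-31G(d)//B3LYP-D3(BJ)/def2-SVP, in electronic energy in the gas phase, raises the barrier, counted from the separated molecules, by 1.4 kcal/mol. Outside that comparison, ωB97M-V/def2-TZVP, which benchmarks usually find more accurate, gives this step a barrier of 10.5 kcal/mol and a reaction energy of -52.3 kcal/mol on the same geometries.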